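`c1cc(/[N:2]=[CH:3]/[C:6]2=[C:1]([CH3:7])CCCC2)co1>>c1cc([NH:2]/[CH:3]=[C:6]2/CCCC[C:1]2=[CH2:7])co1`

`C/[N:2]=[CH:3]/[C:6]1=[C:1]([CH3:7])CCCC1>>C[NH:2]/[CH:3]=[C:6]1/CCCC[C:1]1=[CH2:7]`

Taken from left to right as drawn, each of the two reactions is a [1,5] sigmatropic shift of hydrogen from a methyl group, cis to the imine carbon and facing the lone pair of nitrogen, to the nitrogen of a 1-azadiene, giving a dienamine.

One swap separates the two structures: the group on N2 is 3-furyl in the 3-furyl member and methyl in the methyl member. Left-hand side of each: a six-membered carbon ring with a double bond between ring atoms C1 and C6. C1 carries the methyl carbon C7, which holds H7, and C6 carries the imine carbon C3, double-bonded to N2. Right-hand side of each: the ring has a methylene end, C7, on C1 and an exocyclic carbon, C3, on C6, and C3 holds an amine nitrogen, N2, with the former H7 on it.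

The bond changes are the same for both members. N2-H7 forms. C7-H7 breaks. C7-C1 rises to a double bond. C6-C3 rises to a double bond. C1-C6 drops to a single bond. C3-N2 drops to a single bond.

Now the varied group. On both sides it sits directly on N2, an atom whose bonds change. The 3-furyl group joins N2 through a furan ring carbon, and the methyl group joins N2 through its own carbon, a separate one from C7.

Structures are not part of the comparison: reactants and products are those optimised at B3LYP-D3(BJ)/def2-SVP for both levels; only the level changes; the reaction energies stay electronic and in the gas phase; two reaction energies within 1.0 kcal/mol of each other are too close to call; otherwise the more negative one is named as the lower; either member's reaction energy is a difference between the reactant and the product, each at its lowest located minimum: right-hand side less left-hand side.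

The 3-furyl member's reaction energy at B3LYP/def2-SVP amounts to 4.6 kcal/mol, the methyl member's to 6.8 kcal/mol: a difference of 2.2 kcal/mol, and the 3-furyl member lies lower.

The 3-furyl member has a reaction energy of 4.2 kcal/mol at B3LYP-D3(BJ)/def2-SVP, the methyl member one of 6.2 kcal/mol; the difference comes to 2.0 kcal/mol, and the lower value belongs to the 3-furyl member.

Run the methyl member's reaction forwards and the 3-furyl member's backwards, on paper: the energy of that exchange is the methyl member's reaction energy less the 3-furyl member's.

Putting B3LYP-D3(BJ)/def2-SVP in place of B3LYP/def2-SVP shifts the 3-furyl member's reaction energy by -0.4 kcal/mol and the methyl member's by -0.6 kcal/mol: the difference goes from +2.2 kcal/mol to +2.0 kcal/mol, a change of 0.2 kcal/mol.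

The count for this class covers 163 pairs built from 135 reactions: a pair's difference changes by a median of 0.3 kcal/mol, against 0.5 kcal/mol for a reaction energy alone, both as sizes; in eight pairs out of ten the change is 1.1 kcal/mol or less; a lower member can be named at B3LYP/def2-SVP in 123 pairs: at B3LYP-D3(BJ)/def2-SVP the same member is lower in 104, the other in none, and the call is too close in 19; this pair is one of the pairs counted for the class.

Given a further pair from this class, estimate the difference at B3LYP-D3(BJ)/def2-SVP by the one at B3LYP/def2-SVP; eight times out of ten the two lie within 1.1 kcal/mol; in 104 of the 123 ranked pairs the lower member stays the same; one reaction energy alone shifts by 0.5 kcal/mol in the median, more than the 0.3 kcal/mol of a difference but short of double; whether either level is right in itself, these counts do not say.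

This pair: a change of 0.2 kcal/mol in the difference, within the 1.1 kcal/mol that covers eight pairs in ten; the ranking is the same both times: the 3-furyl member lies lower at B3LYP/def2-SVP and at B3LYP-D3(BJ)/def2-SVP.

How often such an estimate holds was counted on some computed cases of the class; for further cases it may hold less often.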